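In the step `COC(=O)[C@:5]12C[C@](C)(SC)[C@H:8]([CH:9]=[CH:6]1)[O:3][C:4]2=O>>COC(=O)[C:5]1=[CH:6][CH:9]=[CH:8][C@@](C)(SC)C1.O=[C:4]=[O:3]`, C5 carries a methyl ester group and C8 a single hydrogen, while the ring carbon bonded to C8 bears a methyl group and a methylsulfanyl group. As drawn, from left to right, this step is a retro-Diels-Alder loss of carbon dioxide from the bicyclic adduct of a 2-pyrone and an alkene.

The reactant is a bridged bicycle whose bridgeheads are C5 and C8, and three bridges of two atoms each join them. One is the alkene of C6 and C9, with C6 bonded to C5 and C9 bonded to C8. One is the lactone link, in which the carbonyl carbon C4 is bonded to C5 and the ring oxygen O3 is bonded to C8. The third is saturated: a methylene carbon bonded to C5, and the carbon with the methyl and methylsulfanyl groups bonded to C8. Two bonds break, C5-C4 at one bridgehead and C8-O3 at the other, and these two bonds are the ones that tie the lactone link to the bicycle. O3-C4 rises to a double bond, and C4 leaves with its two oxygens as carbon dioxide. In the remaining carbon ring of six atoms, C5-C6 rises to a double bond, C9-C8 rises to a double bond, and C6-C9 drops to a single bond. The new ring is a cyclohexadiene: C5 now bears the ester group and C8 its hydrogen, each at one end of the diene.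

Both barriers are electronic energies in the gas phase, counted from the reactant at its lowest located minimum, on geometries from B3LYP-D3(BJ)/def2-SVP. This step's barrier is 26.5 kcal/mol at B3LYP/def2-SVP and 25.5 kcal/mol at B3LYP-D3(BJ)/def2-SVP: it moves by -1.0 kcal/mol. In its class, 244 steps computed alike, the same change comes to -0.3 kcal/mol in the median and to between -0.7 kcal/mol and +0.2 kcal/mol in eight of ten: this step lies under the lower end of that span. In the median the class hardly moves, by -0.3 kcal/mol: what matters is the allowance; what carries over to a next step computed alike is the barrier at B3LYP/def2-SVP plus the class's median, with an allowance of 0.5 kcal/mol, as an estimate of the barrier at B3LYP-D3(BJ)/def2-SVP: in the class itself that held for eight of ten or more of the steps. With nothing added this step's barriers at B3LYP/def2-SVP and at B3LYP-D3(BJ)/def2-SVP lie 1.0 kcal/mol apart; the sum with the median, 26.2 kcal/mol, is 0.7 kcal/mol off, outside the allowance. This step is itself among the 244 steps counted. This step's barrier is better taken from ωB97M-V/def2-TZVP, which on the same geometries gives 33.1 kcal/mol.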